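Exam question: for the step `c1cncc(-c2cc[c:6]([N:3]=[N+:5]=[N-:9])[n:2]c2)c1>>c1cncc(-c2cc[c:6]3[n:3][n:5][n:9][n:2]3c2)c1`, which bonds change between which atoms, and what do two calculations on one set of geometries give for its barrier?

As drawn, from left to right, this step is an azide-tetrazole ring closure.

One bond has to be made, N2-N9, and no bond has to be broken as drawn. N2-N9 joins the ring nitrogen N2 to the terminal azide nitrogen N9. C6-N3, drawn as a single bond in the reactant, gains double-bond character, and N3-N5, drawn there as a double bond, drops in bond order. In the reactant N5-N9 is drawn as a double bond, the outer link of the azide chain.

The reactant is a pyridine ring with two substituents. C6, the ring carbon next to the ring nitrogen N2, bears the azide group through N3. The azide is the chain N3, N5, N9: N5 carries the formal positive charge, N9 carries the formal negative charge, and N9 is bonded to N5 alone. N2 has two neighbours in its ring and carries no formal charge. On the ring carbon para to C6 sits a second pyridine ring, joined through its carbon meta to its own nitrogen. None of its atoms is labelled, and no hydrogen changes place in this step.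

The product has one new ring, a five-membered tetrazole fused to the six-membered pyridine ring. The two rings share C6 and N2. N2 now bears N9 as a third neighbour, N9 has the two neighbours N5 and N2, and the product is drawn with no formal charges.

Geometries from B3LYP-D3(BJ)/def2-SVP; on them electronic energies in the gas phase, barriers from the reactant at its lowest located minimum.

-0.2 kcal/mol: by so much this step's barrier moves from B3LYP-D3(BJ)/def2-SVP, 20.9 kcal/mol, to B3LYP-D3(BJ)/def2-TZVP, 20.7 kcal/mol.

Eight of ten of the 355 steps of its class computed alike show a move between -0.5 kcal/mol and +0.7 kcal/mol, with a median of -0.1 kcal/mol: this step lies inside that span.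

The class's median move, -0.1 kcal/mol, is small: what counts on a next step of this class computed alike is the allowance: the barrier at B3LYP-D3(BJ)/def2-SVP with the median added came within 0.8 kcal/mol of the barrier at B3LYP-D3(BJ)/def2-TZVP in eight of ten or more of these steps.

Tried on this step: 20.8 kcal/mol expected, 20.7 kcal/mol found at B3LYP-D3(BJ)/def2-TZVP: off by 0.1 kcal/mol, inside the allowance.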